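Groups first. On the ketene `CC[C:4](C)=[C:6]=O`, the end carbon C4 carries a methyl group and an ethyl group, and a double bond ties it to C6, the central ketene carbon, which holds the terminal oxygen by a second double bond. There is no hydrogen on C4, only those two carbon groups. The partner is an aldehyde, `FC(F)[CH:8]=[O:1]`: its carbonyl carbon C8 carries one hydrogen and a difluoromethyl group, and O1 is its carbonyl oxygen. The two fluorines sit on the carbon next to C8.

Now the changes at these atoms. Two bonds form: C4-C8 joins the ketene's end carbon to the aldehyde carbon, and C6-O1 joins the aldehyde oxygen to the central ketene carbon. C4-C6 drops to a single bond, and C8-O1 drops to a single bond.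

New in the product `CC[C@@:4]1(C)[C:6](=O)[O:1][C@H:8]1C(F)F` is a four-membered ring of three carbons and one oxygen. C4 now bears four carbons, C6 is the carbonyl carbon of a cyclic ester, and C8 bears the ring oxygen, with both C4 and C8 drawn as stereocentres.

For this reaction's class there is a card (a summary in numbers, counted over reactions of one class), made from 43 reactions that we computed ourselves; as drawn, each is a [2+2] cycloaddition of a ketene with a carbonyl compound to a beta-lactone; these reactions all pair dichloroketene, or a ketene with a methyl group and a further group on its end carbon, with an aliphatic aldehyde. Electronic energies throughout, at ωB97M-V/def2-TZVP//B3LYP-D3(BJ)/def2-SVP in the gas phase; barriers are measured from the separated molecules. The barriers on the card centre on a median of 20.5 kcal/mol and, for eight of ten, stay between 14.8 kcal/mol and 26.1 kcal/mol. For a member left out, the estimate by the others' median lies 3.4 kcal/mol from its calculated barrier on the mean; it comes within two kcal/mol for 37% of the members. Left out in its turn, this reaction is given 20.3 kcal/mol. Computed, this reaction's barrier comes to 20.5 kcal/mol. This reaction's barrier falls inside the span of eight of ten of the card's barriers. 0.2 kcal/mol too low: so the estimate came out, a miss smaller than the card's mean error of 3.4 kcal/mol. At the saddle point, for C4-C8 the card's middle eight tenths run from 2.11 Å to 2.60 Å, the card's estimate is 2.39 Å, the calculated length 1.97 Å; for C6-O1 the card's middle eight tenths run from 1.58 Å to 2.08 Å, the card's estimate is 1.86 Å, the calculated length 2.18 Å.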